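`Cc1ccc(/[C:9](=[CH:2]/[CH-:3][N+:5]#[C:7]C)[CH3:8])cc1`

Two bonds to H8 have to change in `Cc1ccc(/[C:9](=[CH:2]/[CH-:3][N+:5]#[C:7]C)[CH3:8])cc1>>Cc1ccc([C:9](/[CH:2]=[CH:3]\[N:5]=[CH:7]\C)=[CH2:8])cc1`: H8-C7 forms and H8-C8 breaks. As drawn, from left to right, this step is a [1,6] shift of hydrogen from a methyl group, cis to the dipole on the far carbon of the vinyl group, to the nitrile carbon of a C-vinyl nitrile ylide, giving a 2-azatriene. Take nothing on trust here; read the drawing atom by atom. H8 starts on C8, a methyl carbon attached to C9, and C9 also carries the methyl-substituted benzene ring. C9 is double-bonded to C2, C2 is joined to C3, and C3 carries the formal negative charge. Next along the chain comes N5 with the formal positive charge, then C7, a nitrile carbon that bears a methyl group. H8 has to reach C7 from the opposite end of this chain.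

On the other side of the arrow C8 is a methylene end: C8-C9 rises to a double bond, C9-C2 drops to a single bond, C2-C3 rises to a double bond, and N5-C7 drops from a triple to a double bond. C7 carries the former H8 and its methyl group there, and the formal charges on C3 and N5 are gone. Count the hydrogens to be sure: C8 has three in the reactant and two in the product, while C7 has none in the reactant and one in the product. C2 and C3 each keep their one hydrogen throughout. A sceptic checks the charges too: the reactant is neutral overall, and so is the product.

The energy and the distances along the path between the two ends lie outside the drawing; those come from the calculation. The setting, unless another is named: electronic energy, B3LYP-D3(BJ)/def2-SVP, the gas phase, with a barrier measured from the minimum at the reactant end of the path. By bond order is meant the Wiberg bond order in the IAO basis.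

Take H8 on its way: how far does it stand from C7, and what bond order does H8-C8 keep? Once 49% of the stretch of the path in which the bonds change lies behind, the electronic energy at B3LYP-D3(BJ)/def2-SVP in the gas phase has come to 8.0 kcal/mol above the minimum at the reactant end of the path; H8-C7 measures 1.71 Å (bond order 0.16), H8-C8 measures 1.15 Å (0.78).

And where along the path does the transition state lie? The transition state is reached at 64% of the stretch of the path in which the bonds change. How far have the two bonds to H8 come there? The two forming and breaking bonds have made 42% of their change in bond order at the transition state, on average: by that measure (under 40% early, over 60% late) it is central; where it lies on the way, in per cent of the stretch, is another measure.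

How high is that point? The calculation gives a barrier of 10.1 kcal/mol at B3LYP-D3(BJ)/def2-SVP in the gas phase, in electronic energy, above the minimum at the reactant end of the path. Beside it stands a barrier of 11.9 kcal/mol at ωB97M-V/def2-TZVP//B3LYP-D3(BJ)/def2-SVP in the gas phase, in electronic energy, above the minimum at the reactant end of the path. Seen whole, the path has a single stage.

What, on the far side of that saddle point, has become of H8-C7 and H8-C8? Once 76% of the stretch of the path in which the bonds change lies behind, the electronic energy at B3LYP-D3(BJ)/def2-SVP in the gas phase has come to 4.3 kcal/mol above the minimum at the reactant end of the path; H8-C7 measures 1.18 Å (bond order 0.71), H8-C8 measures 1.58 Å (0.22). At 76% of that stretch the path is not yet at its end: the energy there lies 21.4 kcal/mol above the minimum at the product end of the path. The computed step has a -17.1 kcal/mol reaction energy at B3LYP-D3(BJ)/def2-SVP in the gas phase, in electronic energy, between the minima at the two ends of the path. On the same geometries the more reliable ωB97M-V/def2-TZVP gives this step a reaction energy of -24.5 kcal/mol.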